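`C[C:5]1(N)[C:8](=O)[O:1][CH2:3]1`

Which bonds change when this four-membered lactone splits into two molecules, and how far is the barrier of that step corrected?

The ring of atoms in which the bonds change holds four atoms at the saddle point, C5, C8, O1 and C3, and the step as drawn is `C[C:5]1(N)[C:8](=O)[O:1][CH2:3]1>>C[C:5](N)=[CH2:3].O=[C:8]=[O:1]`. What changes in this step is this: a carbon-carbon bond breaks, a carbon-oxygen bond breaks, a carbon-carbon single bond becomes a double bond and a carbon-oxygen single bond becomes a double bond; the class of this step holds steps that start from one molecule, taken from two public data sets and computed anew, that share one pattern of such changes with it. For the class it counts which bonds change and which of them share an atom, nothing else in the molecule; no member has more than 9 non-hydrogen atoms.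

Start with the reactant, a lactone whose drawn ring has four members. C5 carries a methyl group and an amino group beside its two ring bonds, one to C8 and one to C3. C8 is the carbonyl carbon of the lactone: it holds the exocyclic oxygen and is joined to the ring oxygen O1. O1 links C8 to C3, and C3 is a methylene carbon with two hydrogens. The two bonds that break lie opposite each other in the ring: C5-C8 breaks, and C3-O1 breaks in the same step. The products are two molecules. One is an enamine, where C5-C3 rises to a double bond, C5 bears the methyl and amino groups, and C3 is a methylene end. The other is carbon dioxide, where C8-O1 rises to a double bond and C8 holds two double bonds to oxygen.

Measured from the minimum at the reactant end of the path, the two barriers share one level, B3LYP-D3(BJ)/def2-SVP in the gas phase, which also gave geometries and harmonic frequencies; in this class one molecule passes through the saddle point. The zero-point energy is the vibrational energy left at absolute zero; the saddle point's share less the starting point's is added to the electronic barrier. A correction of -3.0 kcal/mol leads from this step's barrier of 42.7 kcal/mol in electronic energy to 39.7 kcal/mol with zero-point energy. Over 90 counted steps of the class: a median correction of -3.1 kcal/mol, -4.0 kcal/mol to -2.4 kcal/mol for four in five; this step's correction lies inside that range. On a further step of the class take 3.1 kcal/mol off the electronic barrier and keep a margin of 0.9 kcal/mol: that held in at least four of five counted steps. Applied here the rule yields 39.6 kcal/mol, the calculation 39.7 kcal/mol; that leaves 0.1 kcal/mol, which is inside the margin.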